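`[CH2:6]=[S+:7][O-:3].C[C:4](C)=[CH:2]c1ncco1`

What has to be known before two reactions can be compared? Begin with what stays the same. Both use the partner `[CH2:6]=[S+:7][O-:3]`, and in both it adds across a carbon-carbon double bond whose C4 end carries two methyl groups. C6-C4 and O3-C2 form, while C6-S7 and C4-C2, both drawn double, drop to single bonds. Each product holds a ring of five atoms, and each transition state has the exo shape.

What differs is the group on C2: oxazol-2-yl in `C[C:4](C)=[CH:2]c1ncco1`, trifluoromethyl in `C[C:4](C)=[CH:2]C(F)(F)F`. C2 is an atom that gains a bond in this step, the one to O3. The change therefore sits directly on a reacting atom, and a sceptic has questions to settle. Does the barrier respond at all, and by how much? What happens at each new bond? What happens to the charge on the atoms involved?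

The terms must be fixed before any barrier is compared: unless something else is named, an energy here is an electronic energy at ωB97M-V/def2-TZVP on geometries from B3LYP-D3(BJ)/def2-SVP in the gas phase, and a barrier is counted from the separated molecules. In the calculation, from the trifluoromethyl member to the oxazol-2-yl member the barrier in electronic energy above the separated molecules at ωB97M-V/def2-TZVP//B3LYP-D3(BJ)/def2-SVP in the gas phase goes down by 3.3 kcal/mol, from 23.9 kcal/mol to 20.6 kcal/mol.

A barrier is a single number, and it says nothing yet about the atoms. For what comes next, the bond orders are of Wiberg's kind, in the IAO basis and the charges are IAO charges, at B3LYP-D3(BJ)/def2-SVP. The group stands on C2, and the bond to inspect now is O3-C2. How long is it in each member? In the optimised structures, O3-C2 at the transition state of the trifluoromethyl member, 2.20 Å, is shorter than that bond at the transition state of the oxazol-2-yl member, 2.47 Å.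

What about the other new bond, the one at C4? In the same structures, C6-C4 at the transition state of the trifluoromethyl member, 2.17 Å, is longer than that bond at the transition state of the oxazol-2-yl member, 2.04 Å. How do the two new bonds stand to each other in the oxazol-2-yl member? Here the computed result is plain: at the transition state of the oxazol-2-yl member, O3-C2 is less advanced than C6-C4. And how far has the step come at its saddle point? The calculation finds that the transition state is early in both members.

O3 carries the negative formal charge in the drawn partner. What charge does it hold at the saddle point? Computed, the charge on O3 at the transition state of the oxazol-2-yl member, -0.74 e, is more negative than that at the transition state of the trifluoromethyl member, -0.69 e. And at the carbons? For these atoms, the two members are about the same in the charge on C6 and the charge on C2, all at the transition state.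

Where does the step end? As computed, the reaction energy in electronic energy between the separate, relaxed molecules of the two sides at ωB97M-V/def2-TZVP//B3LYP-D3(BJ)/def2-SVP in the gas phase for the oxazol-2-yl member, -31.0 kcal/mol, is higher than that for the trifluoromethyl member, -33.4 kcal/mol. The calculation offers a second pair of barriers as well: the barrier in electronic energy above the separated molecules at B3LYP-D3(BJ)/def2-SVP in the gas phase for the oxazol-2-yl member, 8.5 kcal/mol, is lower than that for the trifluoromethyl member, 11.5 kcal/mol.

Does the O3-C2 distance at the transition state go along with the barrier here?

In this pair the lower barrier in electronic energy above the separated molecules at ωB97M-V/def2-TZVP//B3LYP-D3(BJ)/def2-SVP in the gas phase goes with the longer O3-C2 distance at the transition state.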